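At the reactant end of the path the atoms stand in an open chain, and the reaction as drawn is `COC(=O)C[C:6]#[N+:2][N-:1][C:7](C)=[CH2:5]>>COC(=O)C[C:6]1=[N:2][N:1]=[C:7](C)[CH2:5]1`.

The step drawn here, read from left to right, is a 1,5-electrocyclisation of an N-vinyl nitrile imine.

Reading along the chain on the left, C6 carries a methylene group that leads to the ester group, and C6 is triply bonded to N2. N2 bears a positive formal charge and is joined to N1, which bears a negative formal charge. N1 is joined to C7, and C7 carries a methyl group and a double bond to the methylene end C5.

On the right, C6 and C5 are bonded, so C6, N2, N1, C7 and C5 make a ring of five atoms. The ester side chain stays outside that ring, as does the methyl group on C7, and the formal charges are gone. One bond forms as drawn, C6-C5. N1-C7 rises to a double bond and C7-C5 drops to a single bond. C6-N2, triple on the left, is drawn double on the right.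

The atoms to watch are then C5 and C6, the two ends of the chain. Here the level is B3LYP-D3(BJ)/def2-SVP in the gas phase, energies are told in electronic energy and a barrier is measured from the minimum at the reactant end of the path, save where something else is named. Bond orders are Wiberg bond orders in the IAO basis and charges are IAO charges. How far apart do C6 and C5 stand at an opening point of the path, and at what energy? Once 4% of the stretch of the path in which the bonds change lies behind, the electronic energy at B3LYP-D3(BJ)/def2-SVP in the gas phase has come to 12.8 kcal/mol above the minimum at the reactant end of the path; C6-C5 measures 2.69 Å (bond order 0.14).

Where does the transition state lie? The transition state lies at 29% of the stretch of the path in which the bonds change.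

How high does that saddle point stand? The climb comes out as a barrier of 16.3 kcal/mol above the minimum at the reactant end of the path, in electronic energy at B3LYP-D3(BJ)/def2-SVP in the gas phase. Beside it stands a barrier of 13.0 kcal/mol above the minimum at the reactant end of the path, in electronic energy at ωB97M-V/def2-TZVP//B3LYP-D3(BJ)/def2-SVP in the gas phase.

How far has the forming bond come at the saddle point? Early or late is judged here by the bond order: the forming bond has come 25% of its way at the transition state (early under 40%, late over 60%), which makes it early; the place on the way, in per cent of the stretch, is a second measure.

And how is the work of the bonds spread along the path? Along the path the bonds change in one stage.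

Where in the stretch does C6-C5 reach the middle of its change? C6-C5 is half changed at 49% of the stretch of the path in which the bonds change.

What remains is the bond that closes the ring. Look again at C6-C5, the new bond between the carbon of the former triple bond and the former methylene end. Once 96% of the stretch of the path in which the bonds change lies behind, the electronic energy at B3LYP-D3(BJ)/def2-SVP in the gas phase has come to 24.8 kcal/mol below the minimum at the reactant end of the path; C6-C5 measures 1.68 Å (bond order 0.95).

From the point at 96% of that stretch the energy has 17.7 kcal/mol yet to fall to the minimum at the product end of the path.

The calculation gives a reaction energy that comes to -42.5 kcal/mol between the minima at the two ends of the path, in electronic energy at B3LYP-D3(BJ)/def2-SVP in the gas phase. This step's reaction energy is better taken from ωB97M-V/def2-TZVP, which on the same geometries gives -54.3 kcal/mol.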